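Let us put the two structures on the board and begin where the forecaster began. The forecaster pictured a hydroxylamino nitrogen that would leave one carbon and land on another, with the imine nitrogen as the bridge between them. The forecaster reasoned that the lone pair on that nitrogen should attack the carbon carrying the two amino groups while its old bond stretches. The forecaster thought that a small cyclic shift would be geometrically constrained, and it reasoned that the migrating nitrogen would have to bend sharply over the bridge. The forecaster argued that the two amino groups would dull the electrophilicity of the carbon under attack. The forecaster expected the product to give up delocalisation, so the barrier should come out high in its view. From the same reasoning the forecaster inferred that the transition state would look like the product, that the forming bond should already be fairly short, and that the breaking bond should be clearly stretched.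

Now we read the drawing for ourselves. The reactant is `C=[C:9]([N:3]=[C:6](N)N)[NH:8]O` and the product is `C=[C:9]=[N:3][C:6](N)(N)[NH:8]O`. N8 carries a hydrogen and a hydroxyl group on both sides of the arrow. N8-C6 forms. N8-C9 breaks. C6-N3 drops to a single bond, and C9-N3 rises to a double bond. The reacting atoms are C9, N3, C6 and N8, so the transition state closes a ring of four atoms.

What does the geometry look like at the saddle point? The calculation gives lengths of 1.57 Å for N8-C6 and 1.88 Å for N8-C9 at the transition state. For reference we write next to it what the calculation gives at the ends, namely N8-C9 measuring 1.43 Å at the reactant end of the path and N8-C6 measuring 1.46 Å at the product end of the path. The vibration that carries the system over the top appears as a single imaginary frequency of 465i cm-1, and in that motion N8-C9 makes up 98% of the stretching of the two forming and breaking bonds in the imaginary mode.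

Next we ask how the bonding is distributed around the ring. One convention goes on the board: charges are IAO charges and bond orders are Wiberg bond orders in the IAO basis, at B3LYP-D3(BJ)/def2-SVP. The calculation finds N8-C6 with a bond order of 0.82 at the transition state and N8-C9 with a bond order of 0.47. On the bridge it finds C6-N3 with a bond order of 1.00 and C9-N3 with a bond order of 1.59. As a summary of the two main bonds, the two forming and breaking bonds have made 69% of their change in bond order on average. As for the sequence, along the path N8-C6 changes before N8-C9, and the path runs in two stages through a single transition state, with no minimum between them.

How high is the climb? A second convention goes on the board: unless something else is named, an energy here is an electronic energy at M06-2X/def2-TZVP on geometries from B3LYP-D3(BJ)/def2-SVP in the gas phase, and a barrier is counted from the minimum at the reactant end of the path. The calculation gives a barrier of 56.7 kcal/mol in electronic energy above the minimum at the reactant end of the path at M06-2X/def2-TZVP//B3LYP-D3(BJ)/def2-SVP in the gas phase. Across the whole step it gives a reaction energy of 20.7 kcal/mol in electronic energy between the minima at the two ends of the path at M06-2X/def2-TZVP//B3LYP-D3(BJ)/def2-SVP in the gas phase.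

We can now go through the items one at a time. On the barrier: the blind forecast of 45.0 kcal/mol for the barrier in electronic energy above the minimum at the reactant end of the path at M06-2X/def2-TZVP//B3LYP-D3(BJ)/def2-SVP in the gas phase came out 11.7 kcal/mol too low. On the position of the transition state: the blind forecast that the transition state would be late holds: the transition state is late. On the forming bond: the blind forecast of 1.78 Å for N8-C6 at the transition state came out 0.21 Å too long. On the breaking bond: the forecast of 2.00 Å for N8-C9 came out 0.12 Å too long, which counts as a hit.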